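`C[C:5]#[N+:3][S-:8].FC(F)(F)Oc1ccc([C:2]#[N:4])cc1`

Two bonds have to be made, C5-N4 and S8-C2, and no drawn bond has to be broken outright. C5-N3 and N4-C2 stay between the same atoms: each is drawn triple on the left and as a ring bond on the right. The whole change, with its atom labels, is `C[C:5]#[N+:3][S-:8].FC(F)(F)Oc1ccc([C:2]#[N:4])cc1>>C[c:5]1[n:3][s:8][c:2](-c2ccc(OC(F)(F)F)cc2)[n:4]1`. The step drawn here, read from left to right, is a 1,3-dipolar cycloaddition of a nitrile sulfide to a nitrile.

Take the two molecules in turn. In `C[C:5]#[N+:3][S-:8]` a methyl group stands on C5, C5 is joined to N3, and N3 is joined to S8; N3 carries the formal positive charge and S8 the formal negative charge. In `[N:4]#[C:2]c1ccc(OC(F)(F)F)cc1` C2 and N4 are the two atoms of the cyano group, and C2 stands on a benzene ring with a trifluoromethoxy group at the para position.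

In `C[c:5]1[n:3][s:8][c:2](-c2ccc(OC(F)(F)F)cc2)[n:4]1` the ring has five members. Read around it, the atoms are C5, N3, S8, C2 and N4, and N4 is joined back to C5. S8 thus ends up bonded to N3 and C2, and N4 to C2 and C5. The methyl group stays on C5, and the benzene ring stays on C2. Both formal charges of the left side are gone on the right.

What the drawings leave open is the height of the path and the place of the transition state on it. For the numbers along the path, the level is B3LYP-D3(BJ)/def2-SVP in the gas phase and the energies are given in electronic energy, unless something else is named; a barrier is counted from the complex of the two partners. By bond order is meant the Wiberg bond order in the IAO basis.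

The atoms to watch on the climb are C5 with N4 and S8 with C2. 26% into the stretch of the path in which the bonds change, the electronic energy at B3LYP-D3(BJ)/def2-SVP in the gas phase stands at 13.5 kcal/mol above the complex of the two partners; C5-N4 is 2.14 Å long (bond order 0.22), S8-C2 is 2.69 Å long (0.21).

Where does the transition state lie? The transition state comes at 30% of the stretch of the path in which the bonds change.

How high does it stand? The climb comes out as a barrier of 13.7 kcal/mol in electronic energy above the complex of the two partners at B3LYP-D3(BJ)/def2-SVP in the gas phase. Beside it stands a barrier of 15.6 kcal/mol in electronic energy above the complex of the two partners at ωB97M-V/def2-TZVP//B3LYP-D3(BJ)/def2-SVP in the gas phase.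

How much of the bond change is done at the transition state? The two forming bonds have made 22% of their change in bond order at the transition state, on average: by that measure (under 40% early, over 60% late) it is early; where it lies on the way, in per cent of the stretch, is another measure. Along the path the bonds change in one stage.

Beyond the transition state, read C5-N4 and S8-C2 again. 97% into the stretch of the path in which the bonds change, the electronic energy at B3LYP-D3(BJ)/def2-SVP in the gas phase stands at 33.5 kcal/mol below the complex of the two partners; C5-N4 is 1.39 Å long (bond order 1.20), S8-C2 is 1.90 Å long (1.04). The point at 97% of that stretch is not the path's end: its energy stands 9.9 kcal/mol above the minimum at the product end of the path. The calculation gives a reaction energy in electronic energy between the minima at the two ends of the path at B3LYP-D3(BJ)/def2-SVP in the gas phase that comes to -43.4 kcal/mol.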